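Question: which bonds have to change in `CC(=O)[C:3]#[N+:6][O-:4].c1cncc([C:7]#[CH:8])c1>>CC(=O)[c:3]1[n:6][o:4][c:7](-c2cccnc2)[cH:8]1`, how high is the barrier of this step, and what is to be allowed for on a next step of its class?

The step drawn here, read from left to right, is a 1,3-dipolar cycloaddition of a nitrile oxide to an alkyne.

C3-C8 and O4-C7 are the two bonds to be made, and no bond breaks outright. The triple bond C3-N6 drops to a double bond, and the triple bond C8-C7 drops to a double bond. One molecule, `CC(=O)[C:3]#[N+:6][O-:4]`, is the nitrile oxide. Its C3 is triple-bonded to N6, which bears the formal positive charge; N6 is joined to O4, which bears the formal negative charge and ends the chain. C3 also carries an acetyl group, a carbonyl carbon with a methyl group on it. The other molecule, `[CH:8]#[C:7]c1cccnc1`, is the alkyne. Its C8 is the terminal carbon and bears one hydrogen. Its C7 carries a pyridine ring, attached through a ring carbon that is separated from the ring nitrogen by one further carbon. The acetyl group and the pyridine ring take no part in the bond changes as drawn. C3 meets C8, the carbon with the hydrogen, and O4 meets C7, the carbon with the pyridine ring. At the saddle point the reacting atoms C3, N6, O4, C7 and C8 form a ring of five atoms. The product `CC(=O)[c:3]1[cH:8][c:7](-c2cccnc2)[o:4][n:6]1` is an isoxazole: new in it is the five-membered ring closed by C3-C8 and O4-C7, with no formal charge on N6 or O4. In this ring C3 bears the acetyl group, C7 bears the pyridine ring, and C8 keeps its hydrogen.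

Geometries from B3LYP-D3(BJ)/def2-SVP; on them electronic energies in the gas phase, barriers from the separated molecules. This step's barrier is 11.9 kcal/mol at M06-2X/def2-TZVP and 10.6 kcal/mol at ωB97M-V/def2-TZVP: it moves by -1.3 kcal/mol. In its class, 111 steps computed alike, the same change comes to -2.9 kcal/mol in the median and to between -3.8 kcal/mol and -1.5 kcal/mol in eight of ten: this step lies over the upper end of that span. A next step of this class computed alike: its barrier at M06-2X/def2-TZVP plus the class's median, give or take 1.4 kcal/mol, is what to expect at ωB97M-V/def2-TZVP: it held in eight of ten or more of these steps. For this step the sum did not come within the allowance: 9.0 kcal/mol, 1.6 kcal/mol from its barrier at ωB97M-V/def2-TZVP; taken as it is, the barrier at M06-2X/def2-TZVP misses that at ωB97M-V/def2-TZVP by 1.3 kcal/mol; this step is one of the 111 steps counted.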